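`C[O:5][C:9](C)(C)[CH:2](N)[C:3]#N`

The bonds of this step change in a ring of four atoms at the saddle point, O5, C3, C2 and C9, in the reaction `C[O:5][C:9](C)(C)[CH:2](N)[C:3]#N>>C[C:9](C)=[CH:2]N.C[O:5][C:3]#N`. This step is classed by the bonds that change in it: a carbon-oxygen bond forms, a carbon-carbon bond breaks, a carbon-oxygen bond breaks and a carbon-carbon single bond becomes a double bond; the other members are steps that start from one molecule, taken from two public data sets and computed anew, that share this pattern. For the class it counts which bonds change and which of them share an atom, nothing else in the molecule; no member has more than 10 non-hydrogen atoms. The reactant `C[O:5][C:9](C)(C)[CH:2](N)[C:3]#N` is one open-chain molecule with two bonded saturated carbons, C9 and C2, at its centre. C9 carries two methyl groups and the oxygen O5, and O5 carries a methyl group of its own. C2 carries a hydrogen, an amino group and the cyano group, whose carbon is C3 and whose nitrogen is joined to C3 by a triple bond. O5 and C3 stand on the two ends of the C9-C2 bond, and no bond joins them in the reactant. In the step, the C9-O5 bond breaks, the C2-C3 bond breaks and the new O5-C3 bond forms. C9-C2 rises to a double bond. One molecule becomes two. New in `C[C:9](C)=[CH:2]N` is the C9-C2 double bond, with two methyl groups on C9 and the hydrogen and amino group on C2. New in `C[O:5][C:3]#N` is the O5-C3 single bond, which gives C3 the oxygen in place of C2 and leaves O5 between its methyl group and the cyano carbon. One level throughout, B3LYP-D3(BJ)/def2-SVP, gas phase, geometries and harmonic frequencies included; in this class one molecule passes through the saddle point; each barrier is taken from the minimum at the reactant end of the path. The zero-point energy is the vibrational energy left at absolute zero; the saddle point's share less the starting point's is added to the electronic barrier. This step's barrier is 62.7 kcal/mol in electronic energy and 60.2 kcal/mol with zero-point energy: a correction of -2.5 kcal/mol. In the 325 steps counted for this class the median correction is -3.1 kcal/mol, four in five from -4.3 kcal/mol to -2.0 kcal/mol; this step's correction lies inside that range. A margin of 1.2 kcal/mol around the electronic barrier less 3.1 kcal/mol took in at least four in five of these steps: keep it for a further step. Here: 59.6 kcal/mol with the median correction, 60.2 kcal/mol by the calculation: 0.6 kcal/mol apart, inside the margin.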